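What does the molecule do in `Cc1ccc([C:9](=O)[O:5]/[CH:4]=[CH:2]\[CH:1]=[N:7]\C)cc1>>Cc1ccc([C:9](=O)[N:7](C)/[CH:1]=[CH:2]\[CH:4]=[O:5])cc1`, and how high is the barrier for it?

Start with what sits on each reacting atom. C9 is a carbonyl carbon: it carries its own double-bonded oxygen and a benzene ring that has a methyl group in the para position, and its remaining bond runs to O5. So this end of the molecule is an ester group. O5 is the single-bonded oxygen of that ester, and on its other side stands C4. C4 carries one hydrogen and is double-bonded to C2, which also carries one hydrogen. C2 is single-bonded to C1. C1 has one hydrogen as well and is double-bonded to N7, and N7 bears a methyl group and a lone pair.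

Read along the chain and you meet O5, C4, C2, C1 and N7 in that order: an enol ester at one end, an imine at the other, and three carbons between the oxygen and the nitrogen. The double bond between C2 and C4 is drawn with O5 and C1 on the same side.

Now look at the right-hand structure. There C9 is bonded to N7, so the acyl group has passed from the oxygen to the nitrogen. N7 is now an amide nitrogen, bearing its methyl group, C1 and the carbonyl carbon. O5 has become the oxygen of an aldehyde, double-bonded to C4. The one carbon-carbon double bond of the chain now stands between C1 and C2, and it is drawn with N7 and C4 on the same side.

For the height of the barrier we turn to the calculation.

Energies are electronic, at B3LYP-D3(BJ)/def2-SVP; the barrier is counted from the minimum at the reactant end of the path; each number in a solvent rests on single points at the gas-phase geometries and is set against the gas phase; 0.5 kcal/mol or less counts as about the same.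

For this passage of the acyl group from O5 to N7, the calculation gives a barrier of 8.6 kcal/mol in the gas phase.

In the conductor-like model acetonitrile lowers the barrier by 2.3 kcal/mol and toluene lowers it by 1.2 kcal/mol.

In SMD acetonitrile lowers the barrier by 2.2 kcal/mol and toluene lowers it by 1.0 kcal/mol.

Which of the two continuum models is used, the conductor-like one or SMD, moves the barrier by no more than 0.5 kcal/mol for either solvent.

The charges are IAO charges.

The labelled atoms are the carbonyl carbon C9, the ester oxygen O5, the imine nitrogen N7 and the chain carbons C1, C2 and C4: N7-C9 forms, O5-C9 breaks, C1-C2 and C4-O5 each rise to a double bond, and N7-C1 and C2-C4 each drop to a single bond.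

At the transition state the labelled atoms bear about as much charge, signs aside, as at the reactant end of the path.

Of every 100 steps computed alike whose labelled atoms bear about as much charge, signs aside, at the transition state, acetonitrile in the conductor-like model lowers the barrier in 46, leaves it about the same in 36 and raises it in 18: this step is one of the 46 with the lower barrier; in SMD acetonitrile lowers this step's barrier.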